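`CC(C)/[C:9](=[CH:6]\COC[CH:7]=[CH2:5])[CH:1]=[CH2:8]`

A: Start with the groups on the reacting atoms. C9 carries the isopropyl group and is double-bonded to C6. Its other neighbour is C1, the inner carbon of a vinyl group that ends in C8.

B: And C6?

A: C6 carries a methylene group, which leads through the ether oxygen and a second methylene group to C7. C7 is double-bonded to the terminal carbon C5. Three atoms link C6 to C7. The step as drawn is `CC(C)/[C:9](=[CH:6]\COC[CH:7]=[CH2:5])[CH:1]=[CH2:8]>>CC(C)[C:9]1=[CH:1][CH2:8][CH2:5][C@@H:7]2COC[C@H:6]21`.

B: Which bonds does it touch?

A: C6-C7 forms and C8-C5 forms. C9-C1 rises to a double bond, while C6-C9, C1-C8 and C7-C5 each drop to a single bond. The product holds a five-membered ring with the ether oxygen, fused to a six-membered ring.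

B: What class of step is that?

A: The step drawn here, read from left to right, is an intramolecular Diels-Alder reaction.

B: What would one expect from these structures alone?

A: The forecaster reasoned that both alkene partners were unactivated. It argued that the short tether would twist the diene unit out of its ideal arrangement, and it expected a barrier typical of unactivated intramolecular cycloadditions with such a tether.

B: And the two new bonds?

A: The forecaster thought that the tether would hold C6 and C7 close, so it expected C6-C7 to lead C8-C5. It judged that the transition state would be central. It concluded that both bonds would form in one concerted event, so the path should run in one stage.

B: Now the calculation. What are its conventions?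

A: Unless something else is named, an energy here is an electronic energy at B3LYP-D3(BJ)/def2-SVP in the gas phase and a barrier is counted from the minimum at the reactant end of the path. Also, by bond order is meant the Wiberg bond order in the IAO basis, by charge the IAO charge.

B: Where do C6-C7 and C8-C5 stand partway up the climb?

A: Take those two bonds: at 25% of the stretch of the path in which the bonds change, the electronic energy at B3LYP-D3(BJ)/def2-SVP in the gas phase is 15.8 kcal/mol above the minimum at the reactant end of the path, with C6-C7 at 2.40 Å (bond order 0.14), C8-C5 at 2.53 Å (0.14).

B: What shape does the transition state have?

A: Its ring fusion is trans.

B: Where does it lie?

A: The transition state comes at 45% of the stretch of the path in which the bonds change. The blind forecast that the transition state would be central does not hold: judged by how far the bond changes have come at the transition state, 34% on average (under 40% early, over 60% late), the transition state is early; the per cent of the stretch says where it lies on the way, which is another measure.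

B: How high is it?

A: The calculation gives a barrier of 23.9 kcal/mol above the minimum at the reactant end of the path, in electronic energy at ωB97M-V/def2-TZVP//B3LYP-D3(BJ)/def2-SVP in the gas phase. Beside it stands a barrier of 19.3 kcal/mol above the minimum at the reactant end of the path, in electronic energy at B3LYP-D3(BJ)/def2-SVP in the gas phase. The blind forecast of 25.0 kcal/mol for the barrier in electronic energy above the minimum at the reactant end of the path at B3LYP-D3(BJ)/def2-SVP in the gas phase came out 5.7 kcal/mol too high.

B: What is the sequence of the two new bonds?

A: The blind forecast that C6-C7 would change before C8-C5 along the path does not hold: along the path C8-C5 and C6-C7 change together. C6-C7 has made half of its change by 55% of the stretch of the path in which the bonds change. Likewise, C8-C5 has made half of its change by 54% of that stretch. C8-C5 and C6-C7 are about equally far along at the transition state.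

B: In how many stages do the bonds change?

A: The blind forecast that the path would run in one stage holds: along the path the bonds change in one stage.

B: Show me C6-C7 and C8-C5 once more, beyond the saddle point.

A: Look at those two bonds again: at 73% of the stretch of the path in which the bonds change, the electronic energy at B3LYP-D3(BJ)/def2-SVP in the gas phase is 4.1 kcal/mol above the minimum at the reactant end of the path, with C6-C7 at 1.90 Å (bond order 0.74), C8-C5 at 1.97 Å (0.79). The path goes on beyond the point at 73% of that stretch: the energy there is still 41.5 kcal/mol above the minimum at the product end of the path. The step has a -37.4 kcal/mol reaction energy between the minima at the two ends of the path, in electronic energy at B3LYP-D3(BJ)/def2-SVP in the gas phase.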